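Could you walk me through `CO[B:4](OC)[CH2:2][CH:7]=[CH2:1].C[CH:6]=[O:5]>>CO[B:4](OC)[O:5][C@H:6](C)[CH2:1][CH:7]=[CH2:2]` and tell me how far along its path the saddle point lies, and whether this step goes with its class?

Take the bonds that have to be made and broken: C1-C6 forms, B4-O5 forms, and C2-B4 breaks, which makes two new bonds and one lost. As drawn, from left to right, this step is an allylboration of an aldehyde.

Now let us read the two partners off the drawing, one atom at a time. The boron compound, `CO[B:4](OC)[CH2:2][CH:7]=[CH2:1]`, is dimethyl allylboronate. B4 carries two methoxy groups and one carbon, the methylene C2. C2 is joined to C7, a carbon bearing one hydrogen, and C7 is double-bonded to C1, a terminal methylene. The allyl chain therefore runs C2, C7, C1, with boron on one end and nothing but hydrogens on the other. The second partner, `C[CH:6]=[O:5]`, is acetaldehyde: C6 bears a methyl group and a hydrogen and is double-bonded to O5.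

Next, see where each new bond goes. The new carbon-carbon bond C1-C6 joins the end of the allyl chain that carries no boron to the carbonyl carbon. The new bond B4-O5 puts the carbonyl oxygen on boron. C2-B4 is lost, and the carbon chain leaves boron altogether. Three further bonds change as drawn: C1-C7 drops to a single bond, C7-C2 rises to a double bond, and O5-C6 drops to a single bond.

Look now at the product, `CO[B:4](OC)[O:5][C@H:6](C)[CH2:1][CH:7]=[CH2:2]`. B4 carries three oxygens: the two methoxy oxygens and O5. C6 bears O5, the methyl group, a hydrogen and C1, and it is drawn with a defined configuration. C1 is a methylene between C6 and C7, and C2 is now the terminal methylene of a vinyl group.

At the reacting atoms, then, the groups are few: two methoxy groups on B4, one methyl group on C6, and hydrogens on C1, C2 and C7. Six atoms take part, and at the saddle point they form a ring in the shape of a boat. Go round it from C1 to C7, on to C2, B4, O5 and C6, and back to C1.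

A bond's progress is the share made of its change in Wiberg bond order from end to end of the path; the energies, electronic, in the gas phase, at B3LYP-D3(BJ)/def2-SVP, count from the complex of the two partners. The step has a barrier of 13.4 kcal/mol and a reaction energy of -37.2 kcal/mol. At the saddle point C1-C6 measures 2.24 Å (bond order 0.33), B4-O5 measures 1.54 Å (bond order 0.70) and C2-B4 measures 1.78 Å (bond order 0.64). 43%: so far, on the mean, the three forming and breaking bonds have come at the saddle point; over 67 steps of the class, computed alike, the median is 38%, and the middle eight tenths run from 29% to 45%: this step lies inside that span. These steps split at their median reaction energy, -36.4 kcal/mol: the more downhill half has its saddle points at a median of 34%, the other half at 43%: in this class the bonds have come less far at the saddle points of the more downhill steps; this step is of the more downhill half. Three classes computed alike, in the order of their median reaction energies, each with that median and with the median of how far the bonds have come at its saddle points: this step's own class, 67 steps: -36.4 kcal/mol, 38%; 614 steps of the kind a hetero-Diels-Alder reaction of a diene with a heterodienophile: -15.4 kcal/mol, 43%; 54 steps of the kind an ester pyrolysis (syn elimination of an acid from a carboxylic or carbonic ester): +9.6 kcal/mol, 53%. In this step's class the bonds have come within 9 points of the class's median in eight of ten or more of the steps: so much to allow for on a next step of the class; less far the more downhill that next step is.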